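`CO[C:10]1=[C:1](C)[C@H:7]2[C:11](=O)[O:2][C@@H:4]1[CH:5]=[C:9]2C(F)(F)F>>O=[C:11]=[O:2].CO[c:10]1[cH:4][cH:5][c:9](C(F)(F)F)[cH:7][c:1]1C`

`CO[C:9]1=[CH:5][C@@H:4]2[O:2][C:11](=O)[C@H:7]1[C:1](C)=[C:10]2OC>>CO[c:9]1[cH:5][cH:4][c:10](OC)[c:1](C)[cH:7]1.O=[C:11]=[O:2]`

One class holds both reactions shown: taken from left to right as drawn, either one is a retro-Diels-Alder loss of carbon dioxide from the bicyclic adduct of a 2-pyrone and an alkyne.

The single change between the two structures is the group on C9: a trifluoromethyl group in the trifluoromethyl member, a methoxy group in the methoxy member. The left-hand side of each reaction holds one bicyclic lactone, in which the bridgehead atoms C7 and C4 are linked by three bridges: C1 and C10 joined by a double bond, C9 and C5 joined by a double bond, and the ester unit of C11 and O2. The right-hand side holds two molecules: carbon dioxide, made up of C11 and O2 with the carbonyl oxygen, and a substituted benzene ring built from C1, C4, C5, C7, C9 and C10. The account of the bonds is the same for both members. Two bonds break, C7-C11 and C4-O2, and no new pair of atoms is joined. In carbon dioxide, O2-C11 rises to a double bond. In the carbon ring, C7-C9, C7-C1, C5-C4 and C4-C10 gain double-bond character, and C9-C5 and C1-C10, drawn double on the left-hand side, become bonds of the benzene ring. On the left-hand side the varied group stands on C9, an end of C9-C5; C9 is bonded to C7, an atom of the broken C7-C11, and lies two bonds from C4 by way of C5. On the right-hand side the group stands on C9 of the benzene ring, between C7 and C5.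

The level B3LYP-D3(BJ)/def2-SVP and electronic energy are common to the four reaction energies; a reaction energy is, for both members, the difference between the separate, relaxed molecules of the two sides, left-hand side subtracted from right-hand side; the four numbers rest on the structures optimised in the gas phase; a difference of 1.0 kcal/mol or less is too close to call; above that, the lower reaction energy is the more negative or less positive one.

In the gas phase the trifluoromethyl member shows a reaction energy of -50.7 kcal/mol, the methoxy member one of -45.6 kcal/mol: a difference of 5.1 kcal/mol, and the trifluoromethyl member lies lower.

The trifluoromethyl member's reaction energy in a conductor-like polarizable continuum model of acetonitrile amounts to -47.9 kcal/mol, the methoxy member's to -42.8 kcal/mol; the two differ by 5.1 kcal/mol, with the trifluoromethyl member the lower.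

Subtracting the trifluoromethyl member's reaction energy from the methoxy member's gives the energy of a formal exchange: the methoxy member's reaction forwards, the trifluoromethyl member's backwards.

From the gas phase to the conductor-like model of acetonitrile, +2.8 kcal/mol is the shift of the trifluoromethyl member's reaction energy and +2.8 kcal/mol that of the methoxy member's; the difference is +5.1 kcal/mol both times: unchanged to the tenth.

Within the class (326 counted pairs from 245 reactions), the median shift of a reaction energy is 3.1 kcal/mol in size, the median change of a difference 0.3 kcal/mol; eight in ten differences change by 0.5 kcal/mol or less; ranking is possible in the gas phase for 247 pairs: in the conductor-like model of acetonitrile the ranking comes out the same in 234, opposite in none, too close to call in 13; this pair was itself counted.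

For a pair of the class that was not counted, take the difference in the conductor-like model of acetonitrile to be its value in the gas phase: within 0.5 kcal/mol of that value eight times out of ten; the lower member stays the lower in 234 of 247 pairs that can be ranked; the 0.3 kcal/mol of a difference compares with 3.1 kcal/mol for a reaction energy on its own: at least double; what is measured is the change of medium, not the error of the continuum model.

In this pair the difference is the same to the tenth at both settings, within the rule's 0.5 kcal/mol; the trifluoromethyl member stays the lower member, in the gas phase and in the conductor-like model of acetonitrile.

How often such an estimate holds was counted on some computed cases of the class; for further cases it may hold less often.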